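What happens to this tetrazole along its path, and how high is the climb?

Let us begin with the drawing: `C[n:3]1[n:1][n:7][c:6](-c2ccc(C(F)(F)F)o2)[n:9]1>>C[N-:3][N+:9]#[C:6]c1ccc(C(F)(F)F)o1.[N:1]#[N:7]`. On the left, a methyl group sits on N3, and C6 carries a furan ring that bears a trifluoromethyl group. The five ring atoms are N3, N1, N7, C6 and N9. Two ring bonds break, C6-N7 and N3-N1, and N1 and N7 leave as dinitrogen. On the right, N1-N7 is a triple bond and so is C6-N9, with a negative charge on N3 and a positive one on N9. The step drawn here, read from left to right, is a loss of dinitrogen from a 2,5-disubstituted tetrazole to a nitrile imine.

Before we look at any numbers, here is what a forecaster expected from these structures alone. The forecaster reasoned that the ring must give up much of its delocalisation before dinitrogen and the new dipole pay anything back. The barrier should reflect that cost. The forecaster argued that lone-pair repulsion between neighbouring nitrogens should make N3-N1 the weaker link. It thought that C6-N7 would carry more double-bond character from conjugation with the furan. So N3-N1 should change before C6-N7. The forecaster reasoned that the loss of the ring should make the step uphill in electronic energy. It concluded that the transition state should be central. The path should run in one stage, with no hidden intermediate.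

Now let us walk along the path from the reactant end, patiently, one point at a time. The level is B3LYP-D3(BJ)/def2-SVP in the gas phase and the energies are given in electronic energy, unless something else is named; a barrier is counted from the minimum at the reactant end of the path. By bond order is meant the Wiberg bond order in the IAO basis. Take C6-N7 and N3-N1 in the calculation: at 1% of the stretch of the path in which the bonds change the electronic energy at B3LYP-D3(BJ)/def2-SVP in the gas phase is 8.5 kcal/mol above the minimum at the reactant end of the path, with C6-N7 at 1.38 Å (bond order 1.27), N3-N1 at 1.42 Å (1.19).

Where does the transition state lie? The transition state comes at 55% of the stretch of the path in which the bonds change. The blind forecast that the transition state would be central does not hold: the two breaking bonds have made 67% of their change in bond order at the transition state, on average: by that measure (under 40% early, over 60% late) it is late; where it lies on the way, in per cent of the stretch, is another measure.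

How high is it? The calculation arrives at a barrier of 52.4 kcal/mol in electronic energy above the minimum at the reactant end of the path at ωB97M-V/def2-TZVP//B3LYP-D3(BJ)/def2-SVP in the gas phase. Alongside comes a barrier of 44.2 kcal/mol in electronic energy above the minimum at the reactant end of the path at B3LYP-D3(BJ)/def2-SVP in the gas phase. The blind forecast of 41.0 kcal/mol for the barrier in electronic energy above the minimum at the reactant end of the path at B3LYP-D3(BJ)/def2-SVP in the gas phase lies 3.2 kcal/mol under the calculated value.

Concerning the sequence, the blind forecast that N3-N1 would change before C6-N7 along the path stays open: the calculation does not settle it. The forecast that the path would run in one stage holds: the path has a single stage.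

Now return to C6-N7 and N3-N1: at 98% of the stretch of the path in which the bonds change the electronic energy at B3LYP-D3(BJ)/def2-SVP in the gas phase is 30.9 kcal/mol above the minimum at the reactant end of the path, with C6-N7 at 2.40 Å (bond order 0.08), N3-N1 at 2.55 Å (0.07). At 98% of that stretch the path is not yet at its end: the energy there lies 8.8 kcal/mol above the minimum at the product end of the path. Last comes a reaction energy in electronic energy between the minima at the two ends of the path at B3LYP-D3(BJ)/def2-SVP in the gas phase that comes to 22.1 kcal/mol.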